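Let us put the ring on the board first: at the saddle point of the step `C[CH:2]=[N+:6]=[N-:9].CC(C)(C)O[C:8](C)=[CH2:7]>>CC(C)(C)O[C@:8]1(C)[C@H:2](C)[N:6]=[N:9][CH2:7]1`, the reacting atoms form a ring of five atoms, C2, N6, N9, C7 and C8.

As drawn, from left to right, this step is a 1,3-dipolar cycloaddition of a diazo compound to an alkene.

We walk round it from the drawn structures. On the left, C2 carries a methyl group and a hydrogen and is doubly bonded to N6, which bears the positive formal charge. N6 is doubly bonded to the terminal N9, which bears the negative one. The other molecule has a methylene end, C7, doubly bonded to C8, and C8 carries a methyl group and the oxygen of a tert-butoxy group. Two bonds form, C2-C8 and N9-C7. C2-N6 drops to a single bond. C8-C7 drops to a single bond as well. On the right of the arrow we read a five-membered ring with N6 bonded to N9, and C8 keeps its methyl group and its tert-butoxy group.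

We find the saddle point and the minima on both sides by optimisation at B3LYP-D3(BJ)/def2-SVP in the gas phase. Every other level on our board is a single point on those structures. How high is the barrier at each level? How far does each barrier differ from the one at the geometry's own level? And what does each level give for the reaction energy?

Unless something else is named, an energy here is an electronic energy at B3LYP-D3(BJ)/def2-SVP in the gas phase and a barrier is counted from the separated molecules. The climb to the saddle point comes out as a barrier of 16.6 kcal/mol at B3LYP-D3(BJ)/def2-SVP in the gas phase, in electronic energy, above the separated molecules. For the whole step, from left to right, we write a reaction energy of -27.3 kcal/mol at B3LYP-D3(BJ)/def2-SVP in the gas phase, in electronic energy, between the separate, relaxed molecules of the two sides.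

The next level on the board differs from the geometry's own in its basis set alone. Its single point gives a barrier of 14.9 kcal/mol at B3LYP-D3(BJ)/6-31G(d)//B3LYP-D3(BJ)/def2-SVP in the gas phase, in electronic energy, above the separated molecules. In electronic energy in the gas phase, the change from B3LYP-D3(BJ)/def2-SVP to B3LYP-D3(BJ)/6-31G(d)//B3LYP-D3(BJ)/def2-SVP lowers the barrier, counted from the separated molecules, by 1.7 kcal/mol. Across the arrow, this single point has a reaction energy of -31.1 kcal/mol at B3LYP-D3(BJ)/6-31G(d)//B3LYP-D3(BJ)/def2-SVP in the gas phase, in electronic energy, between the separate, relaxed molecules of the two sides.

The last level on the board has another functional and another basis set. Its single point gives a barrier of 22.9 kcal/mol at ωB97X-D/def2-TZVP//B3LYP-D3(BJ)/def2-SVP in the gas phase, in electronic energy, above the separated molecules. Across the arrow we write a reaction energy of -30.7 kcal/mol at ωB97X-D/def2-TZVP//B3LYP-D3(BJ)/def2-SVP in the gas phase, in electronic energy, between the separate, relaxed molecules of the two sides. In electronic energy in the gas phase, the change from B3LYP-D3(BJ)/def2-SVP to ωB97X-D/def2-TZVP//B3LYP-D3(BJ)/def2-SVP raises the barrier, counted from the separated molecules, by 6.3 kcal/mol.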